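`C[N:3]([SiH3:7])[C:8](c1ccc(C#N)cc1)=[O:1]>>C/[N:3]=[C:8](\c1ccc(C#N)cc1)[O:1][SiH3:7]`

`C[N:3]([SiH3:7])[CH:8]=[O:1]>>C/[N:3]=[CH:8]/[O:1][SiH3:7]`

Each of the two reactions drawn here, read from left to right, is a 1,3-shift of a silyl group from nitrogen to oxygen.

The single change between the two structures is the group on C8: the 4-cyanophenyl member bears a benzene ring there, with a cyano group para to the ring carbon bonded to C8, and the hydrogen member bears one hydrogen atom. Each reactant is an amide. Its carbonyl carbon is C8, its carbonyl oxygen is O1, and its nitrogen, N3, carries a methyl group and the silyl group, whose silicon is Si7. The same bonds change in both members. Si7-O1 forms and Si7-N3 breaks, which carries the silyl group across the chain of N3, C8 and O1. N3-C8 rises to a double bond, and C8-O1 drops to a single bond. The changed group is bonded directly to C8, the atom between N3 and O1. C8 keeps its three neighbours, N3, O1 and the changed group, and takes part in neither the bond that forms nor the bond that breaks; N3 and O1, the atoms that lose and gain Si7, stand next to it. Each product is a silyl imidate, with Si7 on O1 and the methyl group on N3.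

Electronic energy and the gas phase apply to every barrier here; a barrier means, for both members, the height above the reactant at its lowest located minimum; two barriers that lie 1.0 kcal/mol or less apart count as too close to call; no structure is optimised anew for either level: the geometries are those of B3LYP-D3(BJ)/def2-SVP.

The 4-cyanophenyl member comes to a barrier of 12.4 kcal/mol at B3LYP-D3(BJ)/def2-SVP, the hydrogen member to one of 16.5 kcal/mol, a gap of 4.1 kcal/mol with the 4-cyanophenyl member as the lower.

The barriers at ωB97M-V/def2-TZVP are 10.8 kcal/mol for the 4-cyanophenyl member and 13.9 kcal/mol for the hydrogen member; the 4-cyanophenyl member's is the lower by 3.1 kcal/mol.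

Set against B3LYP-D3(BJ)/def2-SVP, ωB97M-V/def2-TZVP moves the 4-cyanophenyl member's barrier by -1.6 kcal/mol and the hydrogen member's by -2.6 kcal/mol: the gap (the hydrogen member's barrier less the 4-cyanophenyl member's) goes from +4.1 kcal/mol to +3.1 kcal/mol and so moves by 1.0 kcal/mol.

With 244 pairs of 171 reactions of this class counted, a gap moves by 0.4 kcal/mol in the median where a barrier moves by 2.1 kcal/mol (sizes alone), and by 0.8 kcal/mol or less in eight pairs of ten; the order that is called at B3LYP-D3(BJ)/def2-SVP, in 162 pairs, stands at ωB97M-V/def2-TZVP in 134, is turned round in none and is too close to call in 28; the count takes in this pair too.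

Should a further pair of this class come up, the estimate of the gap at ωB97M-V/def2-TZVP is the gap at B3LYP-D3(BJ)/def2-SVP, to within 0.8 kcal/mol in eight cases of ten; the barriers themselves move at least twice as far: 2.1 kcal/mol in the median against 0.4 kcal/mol; the 0.8 kcal/mol comes from the spread of the gaps' moves and says nothing of the error of either level.

This pair's gap moves by 1.0 kcal/mol, beyond the allowance of 0.8 kcal/mol; the order of the two holds, with the 4-cyanophenyl member the lower at B3LYP-D3(BJ)/def2-SVP as at ωB97M-V/def2-TZVP.

How often such an estimate holds was counted on some computed cases of the class; for further cases it may hold less often.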